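In `O=[C:5]1[C@H:6]2[CH:4]=[CH:9][C@@:11](c3ccccc3)([O:10]1)[CH:3]=[C:8]2CO>>O=[C:5]=[O:10].OC[c:8]1[cH:6][cH:4][cH:9][c:11](-c2ccccc2)[cH:3]1` the bonds that have to break are C6-C5 and C11-O10, and the bond that has to be made up from a single bond is O10-C5, which rises to a double bond. As drawn, from left to right, this step is a retro-Diels-Alder loss of carbon dioxide from the bicyclic adduct of a 2-pyrone and an alkyne. The reactant `O=[C:5]1[O:10][C@:11]2(c3ccccc3)[CH:9]=[CH:4][C@H:6]1[C:8](CO)=[CH:3]2` is a bicyclic lactone whose bridgehead carbons are C6 and C11. Three bridges of two atoms each join these bridgeheads. One is C4-C9, drawn as a double bond, with C4 on C6 and C9 on C11. Another is C8-C3, also drawn as a double bond, with C8 on C6 and C3 on C11. The third is the lactone bridge, in which C5 carries the carbonyl oxygen and is bonded to C6, while O10 is bonded to C11. C6 bears one hydrogen, and C11 bears the phenyl group. C8 bears the hydroxymethyl group, and C3, C4 and C9 bear one hydrogen each. C5 departs with its two oxygens as carbon dioxide, `O=C=O`. The six carbons C6, C4, C9, C11, C3 and C8 make up the new benzene ring of `OC[c:8]1[cH:6][cH:4][cH:9][c:11](-c2ccccc2)[cH:3]1`, in which C6-C4, C6-C8, C9-C11 and C11-C3 gain double-bond character. In that ring C6 keeps its hydrogen, and the phenyl group on C11 and the hydroxymethyl group on C8 stand meta to each other across C3. Geometries from B3LYP-D3(BJ)/def2-SVP; on them electronic energies in the gas phase, barriers from the reactant at its lowest located minimum. 11.1 kcal/mol at B3LYP/def2-SVP, 10.2 kcal/mol at B3LYP-D3(BJ)/def2-SVP: this step's barrier moves by -0.9 kcal/mol between the two. Among the 357 steps of its class computed alike the median move is -0.4 kcal/mol; between -0.7 kcal/mol and -0.1 kcal/mol lie eight of ten: this step lies under the lower end of that span. What carries over to a next step computed alike is the barrier at B3LYP/def2-SVP plus the class's median, with an allowance of 0.3 kcal/mol, as an estimate of the barrier at B3LYP-D3(BJ)/def2-SVP: in the class itself that held for eight of ten or more of the steps. Two distances for this step: 0.9 kcal/mol between its barriers at B3LYP/def2-SVP and at B3LYP-D3(BJ)/def2-SVP as they stand, 0.5 kcal/mol once the median is added (10.7 kcal/mol): the latter is outside the allowance. This step is itself among the 357 steps counted.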